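What sits at the reacting atoms, read from the drawing: `C[N+:9](=[CH2:1])[N-:8]C(=O)C(F)(F)F.c1ccc([C:7]#[CH:2])nc1>>C[N:9]1[CH2:1][CH:2]=[C:7](c2ccccn2)[N:8]1C(=O)C(F)(F)F`. The step drawn here, read from left to right, is a 1,3-dipolar cycloaddition of an azomethine imine to an alkyne. The azomethine imine offers a chain of three atoms, C1, N9 and N8, and each of the three carries something different. C1 is a methylene end with two hydrogens, double-bonded to N9. N9, the middle atom, bears a methyl group and the formal positive charge. N8 holds the formal negative charge and bears a trifluoroacetyl group: a carbonyl carbon bonded directly to N8, and that carbonyl carbon in turn carries a trifluoromethyl group. The alkyne is a terminal one. C2 carries a hydrogen, and C7 carries a pyridine ring, attached through the ring carbon next to the ring nitrogen. Two bonds form: C1-C2 joins the methylene end to the hydrogen-bearing alkyne carbon, and N8-C7 joins the acylated nitrogen to the alkyne carbon with the pyridine ring on it. C1-N9 drops to a single bond. C2-C7 goes from a triple bond to a double bond. The product has a five-membered ring made of N9, C1, C2, C7 and N8, and the formal charges on N9 and N8 are gone from its drawing. A barrier is counted from the separated molecules; one level serves throughout, B3LYP-D3(BJ)/def2-SVP, and the energies are electronic; every structure stays as optimised in the gas phase; a solvent model changes the energy alone. From a conductor-like polarizable continuum model of acetonitrile to the SMD (solvation model based on density) continuum model of acetonitrile this step's barrier goes from 6.4 kcal/mol to 5.4 kcal/mol; the shift with the change of model is -1.0 kcal/mol. Looking at all 207 counted steps of this class, the median shift of the barrier is -0.7 kcal/mol; eight of ten lie between -1.3 kcal/mol and -0.3 kcal/mol; this step is one of the counted; it lies within that span. Should a further step of the class come up, to get the barrier in the SMD model of acetonitrile, take 0.7 kcal/mol off the one in the conductor-like model of acetonitrile, plus or minus 0.6 kcal/mol, the farthest that the span runs from its median; what the margin covers is the shift's spread among the counted steps, not a model's error; with 0.6 kcal/mol of margin on 0.7 kcal/mol, eight cases of ten share the sign of the shift, while its size runs from -1.3 kcal/mol to -0.3 kcal/mol. Worked through for this step, 6.4 kcal/mol less 0.7 kcal/mol equals 5.7 kcal/mol; the calculation in the SMD model of acetonitrile gives 5.4 kcal/mol, so that 0.3 kcal/mol lies between the two, inside the margin; the barrier in the conductor-like model of acetonitrile, left as it is, lies 1.0 kcal/mol from the value computed in the SMD model of acetonitrile. On the same geometries the more reliable ωB97M-V/def2-TZVP puts this step's gas-phase barrier 8.0 kcal/mol higher than B3LYP-D3(BJ)/def2-SVP does.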